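`C[N:4]=[N+:7]=[N-:2].C[C:3]#[C:8]c1cc(F)cc(F)c1`

The reacting atoms form a ring of five: N4, N7 and N2 from the azide, C3 and C8 from the alkyne. As drawn, the reaction is `C[N:4]=[N+:7]=[N-:2].C[C:3]#[C:8]c1cc(F)cc(F)c1>>C[n:4]1[n:7][n:2][c:8](-c2cc(F)cc(F)c2)[c:3]1C`. The step drawn here, read from left to right, is a 1,3-dipolar cycloaddition of an azide to an alkyne.

Read from the left, the azide is a chain of three nitrogen atoms. N4 carries a methyl group, N7 at the centre bears the formal positive charge, and N2 at the free end bears the formal negative charge. The alkyne has two unlike ends: C3 carries a methyl group, and C8 carries a phenyl ring with fluorine atoms at both meta positions. Two bonds form, N4-C3 and N2-C8, and these join the ends of the chain to the ends of the alkyne. N7 takes part in neither of them. N4-N7, N7-N2 and C3-C8 are drawn as multiple bonds on the left and as ring bonds on the right. In the drawn product the two methyl groups stand on the neighbouring ring atoms N4 and C3, and the fluorinated ring stands on C8, next to N2. The drawing fixes which atoms end up joined. It leaves open where along the path the energy peaks and how the two new bonds share the change, and these matters need two conventions.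

For the energies, barriers are counted from the complex of the two partners; unless something else is named they are given in electronic energy, in the gas phase, at B3LYP-D3(BJ)/def2-SVP. For the bonds, by bond order is meant the Wiberg bond order in the IAO basis, by charge the IAO charge.

The pairs to watch are N4 with C3 and N2 with C8. At 26% of the stretch of the path in which the bonds change the electronic energy at B3LYP-D3(BJ)/def2-SVP in the gas phase is 22.4 kcal/mol above the complex of the two partners, with N4-C3 at 2.23 Å (bond order 0.23), N2-C8 at 2.25 Å (0.24).

Where does the transition state lie? The transition state lies at 30% of the stretch of the path in which the bonds change. How high does it stand? The calculation finds a barrier in electronic energy above the complex of the two partners at B3LYP-D3(BJ)/def2-SVP in the gas phase that comes to 22.5 kcal/mol. Beside it stands a barrier in electronic energy above the complex of the two partners at ωB97M-V/def2-TZVP//B3LYP-D3(BJ)/def2-SVP in the gas phase that comes to 26.0 kcal/mol.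

How far have the bond changes come there? Judged by how far the bond changes have come at the transition state, 21% on average (under 40% early, over 60% late), the transition state is early; the per cent of the stretch says where it lies on the way, which is another measure. Has one of the two new bonds come further at that point? N2-C8 and N4-C3 are about equally far along at the transition state.

Do N4-C3 and N2-C8 change together or one after the other? Along the path N2-C8 and N4-C3 change together. Bond by bond, N4-C3 reaches half of its change at 57% of the stretch of the path in which the bonds change, and N2-C8 reaches half of its change at 55% of that stretch. The path runs in one stage.

Once again the pairs to look at are N4 with C3 and N2 with C8. At 98% of the stretch of the path in which the bonds change the electronic energy at B3LYP-D3(BJ)/def2-SVP in the gas phase is 46.6 kcal/mol below the complex of the two partners, with N4-C3 at 1.45 Å (bond order 1.18), N2-C8 at 1.43 Å (1.23). The point at 98% of that stretch is not the path's end: its energy stands 20.9 kcal/mol above the minimum at the product end of the path. For the step as a whole, the calculation gives a reaction energy in electronic energy between the minima at the two ends of the path at B3LYP-D3(BJ)/def2-SVP in the gas phase that comes to -67.5 kcal/mol.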